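A methyl group and a ring with two oxygen atoms sit on the carbon of the sulfine, and a methyl group sits on one alkene carbon of propene, in the reaction as drawn: `C/[C:4](C1OCCO1)=[S+:9]\[O-:3].C[CH:2]=[CH2:7]>>C[C@@:4]1(C2OCCO2)[S:9][O:3][CH2:7][C@H:2]1C`.

As drawn, from left to right, this step is a 1,3-dipolar cycloaddition of a sulfine (a thiocarbonyl oxide) to an alkene. This sulfine has two forms, and this step starts from the one with the larger group on carbon across from the oxygen; its barrier and reaction energy count from that form alone.

What does the sulfine bring to the step? C4 is double-bonded to S9, which bears a formal positive charge, and O3, singly bonded to S9, bears a formal negative charge. The ring on C4 is saturated and five-membered, and it is bonded through the carbon that stands between its two oxygen atoms.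

What does propene bring? C2 bears the methyl group and one hydrogen, C7 bears two hydrogens, and a double bond joins them.

Which bonds change? Two bonds form: C4-C2 and O3-C7. C4-S9 drops to a single bond, and C2-C7 drops to a single bond.

What does the product look like at these atoms? It carries no formal charge, C4 bears no hydrogen, and C4 and C2 are both stereocentres.

The structures are the gas-phase ones throughout, and a solvent model is laid on them in single-point calculations; barriers are told in electronic energy, at B3LYP-D3(BJ)/def2-SVP; the zero of every barrier is the separated molecules. This step's barrier stands at 16.1 kcal/mol in the gas phase and at 17.9 kcal/mol in a conductor-like polarizable continuum model of acetonitrile, and the shift is +1.8 kcal/mol. Taking the 492 counted steps of the class together, the barrier shifts by a median of +2.5 kcal/mol, in eight of ten steps by +1.2 kcal/mol to +3.6 kcal/mol; this step is one of the counted; it lies within that span. Turning to a further step of this class, the barrier in the gas phase plus 2.5 kcal/mol serves as the estimate of the one in the conductor-like model of acetonitrile; that estimate has a margin of 1.3 kcal/mol (so far does the span reach from its median); no error of a continuum model is in that margin, only the spread of the shift; more than half of the median shift is margin here (1.3 kcal/mol of 2.5 kcal/mol): the direction carries to a further step, the size much less so. This step's barrier by the rule is 16.1 kcal/mol plus 2.5 kcal/mol, which is 18.6 kcal/mol; the calculation in the conductor-like model of acetonitrile gives 17.9 kcal/mol, a distance of 0.7 kcal/mol, inside the margin; had nothing been added, 1.8 kcal/mol would lie between the two. The path computed for this step runs through the exo saddle point. The def2-SVP basis is too small for the bonds of oxidised sulfur. With the geometries unchanged, a better level, ωB97M-V/def2-TZVP, gives this step a gas-phase barrier of 27.3 kcal/mol.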